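The discussion opens at the reactant end of the path, where all four bonds of the ring stand as drawn. The reaction in question is `CC(C)O/C=[C:4]1\[CH2:1][C:3](=O)[O:9]1>>CC(C)OC=[C:4]=[CH2:1].O=[C:3]=[O:9]`. As drawn, from left to right, this step is a loss of carbon dioxide from a 4-alkylidene beta-lactone to an allene.

In `CC(C)O/C=[C:4]1\[CH2:1][C:3](=O)[O:9]1` the ring has four members, C4, C1, C3 and O9. C1 is a methylene carbon, C3 carries the carbonyl oxygen, and C4 is joined by an exocyclic double bond to a carbon that bears the isopropoxy group through oxygen. Two ring bonds break, and they stand opposite each other in the ring: C1-C3 joins the methylene carbon to the carbonyl carbon, and O9-C4 joins the ring oxygen to the alkene carbon. The two remaining ring bonds stay in place as connections. C1-C4 rises to a double bond in the allene `C=C=COC(C)C`. C3-O9 rises to a double bond in carbon dioxide, `O=C=O`. The drawing names the bonds that change; the place of the transition state, its height and the sequence of the two breaking bonds remain open, and each is taken up as the path reaches it.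

To follow the path in numbers, two conventions are needed: here the level is B3LYP-D3(BJ)/def2-SVP in the gas phase, energies are told in electronic energy and a barrier is measured from the minimum at the reactant end of the path, save where something else is named, and by bond order is meant the Wiberg bond order in the IAO basis.

The computed path is followed through C1-C3 and O9-C4: once 24% of the stretch of the path in which the bonds change lies behind, the electronic energy at B3LYP-D3(BJ)/def2-SVP in the gas phase has come to 26.4 kcal/mol above the minimum at the reactant end of the path; C1-C3 measures 1.60 Å (bond order 0.86), O9-C4 measures 1.82 Å (0.70).

Where does the transition state lie? The transition state lies at 58% of the stretch of the path in which the bonds change. How high does that point stand? The calculation arrives at a barrier that comes to 46.6 kcal/mol in electronic energy above the minimum at the reactant end of the path at B3LYP-D3(BJ)/def2-SVP in the gas phase. Beside it stands a barrier that comes to 50.1 kcal/mol in electronic energy above the minimum at the reactant end of the path at ωB97M-V/def2-TZVP//B3LYP-D3(BJ)/def2-SVP in the gas phase.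

Do the two bonds change together or one after the other? Along the path O9-C4 changes before C1-C3. The path runs in one stage. Which of the two ring bonds has come further at the transition state? At the transition state, C1-C3 is less advanced than O9-C4. How far have the bond changes come there? Judged by how far the bond changes have come at the transition state, 62% on average (under 40% early, over 60% late), the transition state is late; the per cent of the stretch says where it lies on the way, which is another measure. At which point of the stretch does each bond reach the midpoint of its change? O9-C4 has made half of its change by 43% of the stretch of the path in which the bonds change, and C1-C3 has made half of its change by 59% of that stretch.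

In the calculation, the atoms to look at next are C1 and C3, and O9 and C4: once 97% of the stretch of the path in which the bonds change lies behind, the electronic energy at B3LYP-D3(BJ)/def2-SVP in the gas phase has come to 21.9 kcal/mol above the minimum at the reactant end of the path; C1-C3 measures 2.22 Å (bond order 0.09), O9-C4 measures 2.32 Å (0.02). At 97% of that stretch the path is not yet at its end: the energy there lies 27.4 kcal/mol above the minimum at the product end of the path. For the whole step, the calculation gives a reaction energy that comes to -5.5 kcal/mol in electronic energy between the minima at the two ends of the path at B3LYP-D3(BJ)/def2-SVP in the gas phase.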